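Student: How high is the barrier when an amine hands two hydrogen atoms to an enol, and what does the transition state look like?

Tutor: Let me begin with a forecaster who saw the two structures and nothing from the calculation. The forecaster thought at once of a transfer of two hydrogen atoms in one cyclic arrangement. It reasoned that the carbon next to oxygen would take a hydride-like hydrogen, and that the terminal carbon would take the protic hydrogen from nitrogen. The forecaster argued that such a transfer should be costly, since two strong single bonds would have to be weakened at once in a constrained ring. It thought that the hydroxyl and amino groups should ease the climb compared with an unactivated hydrocarbon pair, and on that reasoning it settled its guess for the barrier. For the hydride-like hydrogen, the forecaster expected a position roughly midway between its two carbons, with the old bond stretched and the new one still long. For the look of the saddle point as a whole, its guess was central.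

Now the structures themselves. The reaction is `O[CH:4]=[CH2:6].C[NH:1][CH3:8]>>O[CH2:4][CH3:6].C[N:1]=[CH2:8]`. To fix the names, partner A is `C[NH:1][CH3:8]`, which bears N1, H8, H1 and C8, and partner B is `[CH2:6]=[CH:4]O`, which bears C4 and C6. As drawn, C4-H8 forms and C6-H1 forms, while C8-H8 breaks and N1-H1 breaks. C8-N1 rises to a double bond, and C4-C6 drops to a single bond. The products are `CCO` and `C=NC`. At the transition state the reacting atoms form a ring of six atoms, and the path has a single stage.

Take the geometry of that ring next, starting with the hydrogen that travels between the two carbons. The optimised saddle point has C4-H8 measuring 1.47 Å at the transition state. On this new bond, the forecast of 1.50 Å for C4-H8 is 0.03 Å longer than the calculated value and counts as a hit. The bond that H8 is leaving appears as C8-H8 measuring 1.29 Å, against C8-H8 measuring 1.11 Å at the reactant end of the path. The blind forecast of 1.30 Å for C8-H8 at the transition state is 0.01 Å longer than the calculated value and counts as a hit. The other hydrogen, H1, sits between nitrogen and the terminal carbon, where the calculation finds N1-H1 measuring 1.38 Å and C6-H1 measuring 1.30 Å. The motion across the saddle point carries a single imaginary frequency of 1495i cm-1.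

Lengths tell where the atoms are; bond orders tell how much of each bond is there. A word on the convention: bond orders are Wiberg bond orders in the IAO basis, at B3LYP-D3(BJ)/def2-SVP. For the hydrogen from carbon, C8-H8 has made 40% of its change in bond order at the transition state, and C4-H8 has made 40% of its change in bond order. For the hydrogen from nitrogen, N1-H1 has made 57% of its change in bond order, and C6-H1 has made 56% of its change in bond order. Over the whole ring, on average the four forming and breaking bonds stand at 48% of their change in bond order. As to where that places the saddle point, the blind forecast that the transition state would be central holds: the saddle point is central.

That leaves your question about the height. For the energies, barriers are counted from the separated molecules; unless something else is named they are given in electronic energy, in the gas phase, at ωB97M-V/def2-TZVP//B3LYP-D3(BJ)/def2-SVP. It helps to see what each molecule pays to reach its shape in the ring. The amine side needs 56.2 kcal/mol of electronic energy to distort partner A into its transition-state shape at B3LYP-D3(BJ)/def2-SVP in the gas phase. The enol side needs 18.7 kcal/mol of electronic energy to distort partner B into its transition-state shape at B3LYP-D3(BJ)/def2-SVP in the gas phase. Set against these costs is an electronic interaction energy of -35.3 kcal/mol between the two distorted partners at the transition state at B3LYP-D3(BJ)/def2-SVP in the gas phase. The balance between the two sides of the reaction is a reaction energy of -2.1 kcal/mol in electronic energy between the separate, relaxed molecules of the two sides at ωB97M-V/def2-TZVP//B3LYP-D3(BJ)/def2-SVP in the gas phase. The height itself depends on the method applied to the same geometries. One functional yields a barrier of 48.4 kcal/mol in electronic energy above the separated molecules at M06-2X/def2-TZVP//B3LYP-D3(BJ)/def2-SVP in the gas phase. The reference value for our discussion is a barrier of 48.9 kcal/mol in electronic energy above the separated molecules at ωB97M-V/def2-TZVP//B3LYP-D3(BJ)/def2-SVP in the gas phase. Concerning that height, the blind forecast of 40.0 kcal/mol for the barrier in electronic energy above the separated molecules at ωB97M-V/def2-TZVP//B3LYP-D3(BJ)/def2-SVP in the gas phase lies 8.9 kcal/mol under the calculated value.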